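`C[C@@H:9](F)/[CH:2]=[CH:6]\[CH:8]=[CH2:5]>>C/[C:9](F)=[CH:2]/[CH:6]=[CH:8]\[CH3:5]`

`C[C@H:9](c1ccccc1)/[CH:2]=[CH:6]\[CH:8]=[CH2:5]>>C/[C:9](c1ccccc1)=[CH:2]/[CH:6]=[CH:8]\[CH3:5]`

As drawn, from left to right, either reaction is a [1,5]-sigmatropic hydrogen shift.

Between the two structures a single group differs: C9 of the fluoro member bears a fluorine atom, and C9 of the phenyl member bears a phenyl ring. Each reactant is an open chain of six carbons, with a conjugated diene running through C5, C8, C6 and C2 and attached to C9, which also holds H9 and a methyl group. The double bonds of the diene are C8-C5, at the methylene end, and C2-C6, drawn cis with C8 and C9 on one side. In both members H9-C9 breaks and H9-C5 forms in the same step. The carbon skeleton stays intact: C9-C2 and C6-C8 each rise to a double bond, and C2-C6 and C8-C5 each drop to a single bond. The varied group sits directly on C9, the atom that gives up H9, and it stays bonded there. C5 becomes a methyl carbon. Each product is again a conjugated diene in a chain of six carbons, with the fluorine atom or the phenyl ring on C9, now a doubly bonded carbon.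

The kind of energy and the medium stay the same throughout: electronic energy, in the gas phase; the zero of both barriers is the reactant at its lowest located minimum; which barrier is the lower is said only for gaps over 1.0 kcal/mol; the geometries come from B3LYP-D3(BJ)/def2-SVP for both levels.

At B3LYP-D3(BJ)/def2-SVP the calculation gives 34.5 kcal/mol for the fluoro member and 33.3 kcal/mol for the phenyl member, a gap of 1.2 kcal/mol with the phenyl member as the lower.

At ωB97M-V/def2-TZVP, the fluoro member has a barrier of 37.9 kcal/mol and the phenyl member one of 37.6 kcal/mol; the gap, 0.3 kcal/mol, is too close to call.

With the change of level the fluoro member's barrier moves by +3.4 kcal/mol and the phenyl member's by +4.3 kcal/mol; with its sign, as the phenyl member's barrier less the fluoro member's, the gap reads -1.2 kcal/mol and then -0.3 kcal/mol: a move of 0.9 kcal/mol.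

Among 243 counted pairs that 139 reactions of the class form, a gap moves by 0.6 kcal/mol in the median where a barrier moves by 2.5 kcal/mol (sizes alone), and by 1.0 kcal/mol or less in eight pairs of ten; taken over the 113 pairs whose gap is called at B3LYP-D3(BJ)/def2-SVP: the same order at ωB97M-V/def2-TZVP in 89, the other order in none, too close to call in 24; the class's count takes in this pair too.

Where a further pair of the class comes in, the estimate of the gap at ωB97M-V/def2-TZVP is the gap at B3LYP-D3(BJ)/def2-SVP, to within 1.0 kcal/mol in eight cases of ten; a barrier by itself moves by 2.5 kcal/mol in the median, at least twice as far as a gap (0.6 kcal/mol); what is counted is what the change of level does to a pair's gap, not the error of either level.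

Worked on this pair: a move of 0.9 kcal/mol, within the allowance of 1.0 kcal/mol; the order of the two is called at B3LYP-D3(BJ)/def2-SVP and too close to call at ωB97M-V/def2-TZVP.

How often such an estimate holds was counted on some computed cases of the class; for further cases it may hold less often.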